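`C[N+:8](=[CH2:2])[CH2-:7].COC(=O)C[C:9]#[CH:1]`

We start at the board with the ring of five atoms in which the bonds change: C2, N8, C7, C9 and C1, in that order around the ring. Here is the reaction as drawn: `C[N+:8](=[CH2:2])[CH2-:7].COC(=O)C[C:9]#[CH:1]>>COC(=O)C[C:9]1=[CH:1][CH2:2][N:8](C)[CH2:7]1`. The step drawn here, read from left to right, is a 1,3-dipolar cycloaddition of an azomethine ylide to an alkyne.

Take the left partner, `[CH2:2]=[N+:8]([CH2-:7])C`. N8 bears the positive formal charge and a methyl group; it is double-bonded to C2 and singly bonded to C7, and C7 bears the negative formal charge. The other partner is `[CH:1]#[C:9]CC(=O)OC`. Its triple bond joins C9 and C1; C1 carries a hydrogen, and C9 carries a methylene group that leads on to the ester group. On the right stands `COC(=O)C[C:9]1=[CH:1][CH2:2][N:8](C)[CH2:7]1`, with C2, N8, C7, C9 and C1 closed into a five-membered ring. N8 keeps its methyl group and carries no formal charge as drawn, and the methylene group with its ester stands on C9, which shares a double bond with C1.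

Two bonds form in this step: C2-C1 and C7-C9. C2-N8 drops to a single bond. Our questions concern C2-C1 and C7-C9, and we take them up as the path reaches them.

We fix our conventions before any number goes on the board. Here the level is B3LYP-D3(BJ)/def2-SVP in the gas phase, energies are told in electronic energy and a barrier is measured from the complex of the two partners, save where something else is named. Bond orders are Wiberg bond orders in the IAO basis.

Our eyes go to C2 and C1, and to C7 and C9: at 1% of the stretch of the path in which the bonds change, the electronic energy at B3LYP-D3(BJ)/def2-SVP in the gas phase is 1.8 kcal/mol above the complex of the two partners, with C2-C1 at 2.77 Å (bond order 0.08), C7-C9 at 2.80 Å (0.07).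

Where does the transition state lie? The transition state lies at 23% of the stretch of the path in which the bonds change.

How high is that saddle point? The climb to it comes out as a 3.3 kcal/mol barrier at B3LYP-D3(BJ)/def2-SVP in the gas phase, in electronic energy, above the complex of the two partners, and right beside it stands a 4.2 kcal/mol barrier at ωB97M-V/def2-TZVP//B3LYP-D3(BJ)/def2-SVP in the gas phase, in electronic energy, above the complex of the two partners.

How far have C2-C1 and C7-C9 come there? C2-C1 and C7-C9 are about equally far along at the transition state. Early or late is judged here by the bond orders: on average the two forming bonds have come 17% of their way at the transition state (early under 40%, late over 60%), which makes it early; the place on the way, in per cent of the stretch, is a second measure.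

Do C2-C1 and C7-C9 change together or one after the other? Along the path C2-C1 and C7-C9 change together. Each bond has its own mark on the stretch: C2-C1 has made half of its change by 48% of the stretch of the path in which the bonds change, and C7-C9 has made half of its change by 49% of that stretch. The path has a single stage.

We stay with C2 and C1, and with C7 and C9, once more: at 76% of the stretch of the path in which the bonds change, the electronic energy at B3LYP-D3(BJ)/def2-SVP in the gas phase is 38.5 kcal/mol below the complex of the two partners, with C2-C1 at 1.87 Å (bond order 0.83), C7-C9 at 1.85 Å (0.82).

From the point at 76% of that stretch the energy has 40.7 kcal/mol yet to fall to the minimum at the product end of the path. The calculation gives a -79.2 kcal/mol reaction energy at B3LYP-D3(BJ)/def2-SVP in the gas phase, in electronic energy, between the minima at the two ends of the path.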